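`COC(=O)c1ccc([C:8]2([C:6](=[O:1])[N-:5][Cl:2])CC2)cc1`

Two rings stand in the anion as drawn: a three-membered carbon ring and a benzene ring. The benzene ring carries a methyl ester group and, para to it, the carbon C8. C8 is a member of the carbon ring, and its ring neighbours are methylene groups. A further substituent on C8 is the carbonyl carbon C6, which is double-bonded to O1 and single-bonded to N5. N5 bears the formal negative charge and holds the chlorine Cl2, so N5 stands between C6 and Cl2. The reaction as drawn is `COC(=O)c1ccc([C:8]2([C:6](=[O:1])[N-:5][Cl:2])CC2)cc1>>COC(=O)c1ccc([C:8]2([N:5]=[C:6]=[O:1])CC2)cc1.[Cl-:2]`. As drawn, from left to right, this step is a Hofmann rearrangement of an N-haloamide anion to an isocyanate and a halide ion.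

Reading the two sides against each other, C8-N5 forms, C8-C6 breaks and N5-Cl2 breaks. C6-N5 rises to a double bond, and Cl2 leaves as a chloride ion. The ester group, the benzene ring and the three-membered carbon ring stand alike on both sides. What the drawing leaves open is where the transition state lies, how high it stands, and in what sequence the three bonds change.

Throughout, here the level is B3LYP-D3(BJ)/ma-def2-SVP (with p functions on hydrogen) in a conductor-like polarizable continuum model of water, energies are told in electronic energy and a barrier is measured from the minimum at the reactant end of the path, save where something else is named; the geometries were optimised in that medium too. Likewise, bond orders are Wiberg bond orders in the IAO basis. The path runs in one stage.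

The distances to read run from N5 to C8, from C8 to C6 and from N5 to Cl2. The point at 2% of the stretch of the path in which the bonds change has an electronic energy at B3LYP-D3(BJ)/ma-def2-SVP (with p functions on hydrogen) in a conductor-like polarizable continuum model of water of 4.2 kcal/mol above the minimum at the reactant end of the path, with 2.32 Å for C8-N5 (bond order 0.04), 1.57 Å for C8-C6 (0.85), 1.97 Å for N5-Cl2 (0.83).

Where does the transition state lie? The transition state is reached at 33% of the stretch of the path in which the bonds change. How high does it stand? The calculation gives a 13.4 kcal/mol barrier in electronic energy above the minimum at the reactant end of the path at B3LYP-D3(BJ)/ma-def2-SVP (with p functions on hydrogen) in a conductor-like polarizable continuum model of water. Beside it stands a 20.9 kcal/mol barrier in electronic energy above the minimum at the reactant end of the path at ωB97M-V/def2-TZVP//B3LYP-D3(BJ)/ma-def2-SVP (with p functions on hydrogen) in a conductor-like polarizable continuum model of water.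

At that saddle point the atoms to read are again C8, N5 and Cl2. The point at 33% of the stretch of the path in which the bonds change has an electronic energy at B3LYP-D3(BJ)/ma-def2-SVP (with p functions on hydrogen) in a conductor-like polarizable continuum model of water of 13.4 kcal/mol above the minimum at the reactant end of the path, with 2.04 Å for C8-N5 (bond order 0.27), 1.67 Å for C8-C6 (0.61), 2.42 Å for N5-Cl2 (0.33). The point at 33% of that stretch is not the path's end: its energy stands 57.7 kcal/mol above the minimum at the product end of the path. The step has a reaction energy of -44.3 kcal/mol in electronic energy between the minima at the two ends of the path at B3LYP-D3(BJ)/ma-def2-SVP (with p functions on hydrogen) in a conductor-like polarizable continuum model of water.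

Do the three bonds change together, or one after the other? Along the path C8-N5 lags behind N5-Cl2, and along the path C8-C6 lags behind N5-Cl2. Bond by bond, N5-Cl2 is half changed at 27% of the stretch of the path in which the bonds change, C8-C6 is half changed at 43% of that stretch and C8-N5 is half changed at 49% of that stretch.

How does N5-Cl2 stand against the two bonds at C8 at the transition state? At the transition state, C8-N5 is less advanced than N5-Cl2, and N5-Cl2 is further along than C8-C6 at the transition state.

And how far along is the transition state by bond order? The three forming and breaking bonds have made 41% of their change in bond order at the transition state, on average: by that measure (under 40% early, over 60% late) it is central; where it lies on the way, in per cent of the stretch, is another measure. B3LYP-D3(BJ)/ma-def2-SVP puts this step's reaction energy too low: on the same geometries ωB97M-V/def2-TZVP gives -36.6 kcal/mol.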